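The task is to follow the step below from its two reactants to its product, and to state where the transition state lies and how high the barrier stands.

At the reactant end of the path there are two separate molecules, and no bond joins them; the reaction as drawn is `c1ccc([C:4]#[N+:9][CH2-:8])cc1.FC(F)C[C:5]#[CH:3]>>FC(F)C[C:5]1=[CH:3][C:4](c2ccccc2)=[N:9][CH2:8]1`. The step drawn here, read from left to right, is a 1,3-dipolar cycloaddition of a nitrile ylide to an alkyne.

In the ylide `c1ccc([C:4]#[N+:9][CH2-:8])cc1`, a phenyl ring stands on C4, C4 is triple-bonded to N9, and N9 is bonded to the methylene carbon C8. N9 bears the positive formal charge and C8 the negative one. In the alkyne `FC(F)C[C:5]#[CH:3]`, C3 is the terminal carbon of the triple bond and carries one hydrogen, while C5 is the inner carbon and carries a methylene group that leads on to a carbon with two fluorines.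

The product `FC(F)C[C:5]1=[CH:3][C:4](c2ccccc2)=[N:9][CH2:8]1` holds a five-membered ring. Going round it from C8, the atoms are C8, C5, C3, C4 and N9. Two bonds form: C4-C3 and C8-C5. C3-C5 is drawn triple in the alkyne and double in the product, and C4-N9 is drawn triple in the ylide and double in the product. The phenyl ring stays on C4 and the fluorinated chain stays on C5. Each end of the ylide takes one alkyne carbon: C4 the terminal C3, C8 the inner C5.

For the path that is to be followed, the level is B3LYP-D3(BJ)/def2-SVP in the gas phase and the energies are given in electronic energy, unless something else is named; a barrier is counted from the complex of the two partners. By bond order is meant the Wiberg bond order in the IAO basis.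

The atom pairs to watch are C4 and C3, and C8 and C5. 3% into the stretch of the path in which the bonds change, the electronic energy at B3LYP-D3(BJ)/def2-SVP in the gas phase stands at 7.7 kcal/mol above the complex of the two partners; C4-C3 is 2.67 Å long (bond order 0.07), C8-C5 is 2.90 Å long (0.06).

Where does the transition state lie? The transition state lies at 29% of the stretch of the path in which the bonds change.

How high is the barrier? The calculation finds a barrier in electronic energy above the complex of the two partners at B3LYP-D3(BJ)/def2-SVP in the gas phase that comes to 10.0 kcal/mol. Beside it stands a barrier in electronic energy above the complex of the two partners at ωB97M-V/def2-TZVP//B3LYP-D3(BJ)/def2-SVP in the gas phase that comes to 11.8 kcal/mol.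

How far have the bond changes come at the transition state? Judged by how far the bond changes have come at the transition state, 18% on average (under 40% early, over 60% late), the transition state is early; the per cent of the stretch says where it lies on the way, which is another measure. The path has a single stage.

The two new bonds, C4-C3 and C8-C5, are the ones to read again toward the close of the stretch. 98% into the stretch of the path in which the bonds change, the electronic energy at B3LYP-D3(BJ)/def2-SVP in the gas phase stands at 58.6 kcal/mol below the complex of the two partners; C4-C3 is 1.69 Å long (bond order 0.99), C8-C5 is 1.55 Å long (0.98). The point at 98% of that stretch is not the path's end: its energy stands 31.3 kcal/mol above the minimum at the product end of the path. The step comes with a -89.9 kcal/mol reaction energy in electronic energy between the minima at the two ends of the path at B3LYP-D3(BJ)/def2-SVP in the gas phase.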